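`Clc1ccc([C:5]#[N+:7][S-:1])cc1.c1coc([C:6]#[CH:3])n1`

A para-chlorophenyl group sits on C5 and an oxazole ring sits on C6 in this reaction: `Clc1ccc([C:5]#[N+:7][S-:1])cc1.c1coc([C:6]#[CH:3])n1>>Clc1ccc(-[c:5]2[n:7][s:1][cH:3][c:6]2-c2ncco2)cc1`. The left-hand molecule is a nitrile sulfide: C5 carries the aryl ring and is triply bonded to N7, and N7 is joined to S1, the end of a chain of three atoms. The drawing places a formal positive charge on N7 and a formal negative charge on S1. The other molecule is a terminal alkyne. C6 carries the oxazole, joined through the ring carbon that lies between the ring oxygen and the ring nitrogen, and C3 carries one hydrogen.

Each molecule brings two ends to the job: C5 and S1 on one side, C6 and C3 on the other. The alkyne is unsymmetrical, so its ends can pair with the other molecule in two ways. The product as drawn shows which pairing is meant: S1 ends up on C3, the carbon with the hydrogen, and C5 ends up on C6, the carbon with the oxazole. Two new bonds have to form in this step: C5-C6 and S1-C3. The new ring runs S1, C3, C6, C5, N7 and back to S1. That product is an isothiazole, a five-membered ring with sulfur and nitrogen bonded to each other.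

No atom leaves: everything in the two starting molecules stays in the product. The aryl group stays on C5, the oxazole stays on C6, and C3 keeps its hydrogen. The two rings end up on neighbouring carbons of the isothiazole. The chlorine stays on the aryl ring, and the oxazole ring passes through unchanged.

What does it cost to bring those ends into bonding range? Energies are electronic, at B3LYP-D3(BJ)/def2-SVP; the barrier is counted from the complex of the two partners; each number in a solvent rests on single points at the gas-phase geometries and is set against the gas phase; 0.5 kcal/mol or less counts as about the same. The calculation gives this ring closure a barrier of 14.7 kcal/mol in the gas phase. With the conductor-like model, acetonitrile raises the barrier by 0.8 kcal/mol; toluene raises it by 0.4 kcal/mol: the second counts as about the same as in the gas phase. With SMD, acetonitrile raises the barrier by 0.8 kcal/mol; toluene raises it by 0.6 kcal/mol. For each solvent the two continuum models, the conductor-like one and SMD, give barriers within 0.5 kcal/mol of each other. The charges are IAO charges. The labelled atoms are C5, N7 and S1 of the nitrile sulfide and C6 and C3 of the alkyne; C5-C6 and S1-C3 form between them, and C5-N7 and C6-C3, drawn as triple bonds in the reactants, become ring bonds of the isothiazole. Signs aside, the labelled atoms bear 0.13 e more charge at the transition state than at the reactant end of the path. Of every 100 steps computed alike whose labelled atoms bear over 0.10 e more charge, signs aside, at the transition state, acetonitrile in the conductor-like model lowers the barrier in 71, leaves it about the same in 20 and raises it in 9: this step is one of the 9 with the higher barrier; in SMD acetonitrile raises this step's barrier.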